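`C[C:8]([CH3:3])=[C:4](C)[N-:1][N+:5]#[C:10]c1ccccc1Cl`

H3-C10 has to be made and H3-C3 has to be broken in `C[C:8]([CH3:3])=[C:4](C)[N-:1][N+:5]#[C:10]c1ccccc1Cl>>C[C:8](=[CH2:3])/[C:4](C)=[N:1]\[N:5]=[CH:10]\c1ccccc1Cl`. The step drawn here, read from left to right, is a [1,6] shift of hydrogen from a methyl group, cis to the dipole on the far carbon of the vinyl group, to the nitrile carbon of an N-vinyl nitrile imine, giving an azine. This shift is one of two rival steps of this nitrile imine, and this calculation does not show it to beat the other, ring closure to a 4H-pyrazole.

Take nothing on trust and read the drawing atom by atom. On the left, C3 is a methyl carbon bound to C8, and C8 carries a second methyl group and a double bond to C4. C4 holds a methyl group of its own and is joined to N1, which bears the formal negative charge. N1 is joined to N5, which bears the formal positive charge, and N5 is tied by a triple bond to C10, the carbon that carries the chlorophenyl ring. Count along that chain: C3, C8, C4, N1, N5, C10 make six atoms, and H3 starts on one end of it and finishes on the other. On the right, C3 is a methylene end: C3-C8 rises to a double bond, C8-C4 drops to a single bond, C4-N1 rises to a double bond, and N5-C10 stands as a double bond where a triple bond stood. C10 now carries the former H3 beside the ring.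

All of that is drawing; the numbers have to come from the calculation. For these, unless the sentence names something else, read every energy as electronic energy at B3LYP-D3(BJ)/def2-SVP in the gas phase and every barrier as measured from the minimum at the reactant end of the path. Likewise, by bond order is meant the Wiberg bond order in the IAO basis.

Where does H3 stand between C3 and C10 near the start? At 2% of the stretch of the path in which the bonds change, the electronic energy at B3LYP-D3(BJ)/def2-SVP in the gas phase is 11.7 kcal/mol above the minimum at the reactant end of the path, with H3-C10 at 2.00 Å (bond order 0.05), H3-C3 at 1.11 Å (0.89).

Now the summit. Is it early or late, judged by H3-C3 and H3-C10? Early or late is judged here by the bond orders: on average the two forming and breaking bonds have come 44% of their way at the transition state (early under 40%, late over 60%), which makes it central; the place on the way, in per cent of the stretch, is a second measure. And as a place on the path? The transition state is reached at 51% of the stretch of the path in which the bonds change. What do H3-C10 and H3-C3 measure at that point? At 51% of the stretch of the path in which the bonds change, the electronic energy at B3LYP-D3(BJ)/def2-SVP in the gas phase is 20.7 kcal/mol above the minimum at the reactant end of the path, with H3-C10 at 1.40 Å (bond order 0.40), H3-C3 at 1.31 Å (0.52).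

How high is the barrier, and what does a second level make of it? The calculation gives a barrier that comes to 20.7 kcal/mol in electronic energy above the minimum at the reactant end of the path at B3LYP-D3(BJ)/def2-SVP in the gas phase. Beside it stands a barrier that comes to 22.3 kcal/mol in electronic energy above the minimum at the reactant end of the path at ωB97M-V/def2-TZVP//B3LYP-D3(BJ)/def2-SVP in the gas phase.

Past the summit, what is left of H3-C3, and what hold has C10 on H3? At 97% of the stretch of the path in which the bonds change, the electronic energy at B3LYP-D3(BJ)/def2-SVP in the gas phase is 3.9 kcal/mol above the minimum at the reactant end of the path, with H3-C10 at 1.09 Å (bond order 0.86), H3-C3 at 1.98 Å (0.04). At 97% of that stretch the path is not yet at its end: the energy there lies 27.4 kcal/mol above the minimum at the product end of the path. The step closes with a reaction energy that comes to -23.5 kcal/mol in electronic energy between the minima at the two ends of the path at B3LYP-D3(BJ)/def2-SVP in the gas phase. B3LYP-D3(BJ)/def2-SVP puts this step's reaction energy too high: on the same geometries ωB97M-V/def2-TZVP gives -30.8 kcal/mol.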